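Look at the board: `CS/[CH:1]=[CH:7]/[CH:9]=[CH2:2].c1cncc(C[CH:6]=[O:3])c1>>CS[C@@H:1]1[CH:7]=[CH:9][CH2:2][O:3][C@@H:6]1Cc1cccnc1`. On the left, C1 carries a methylthio group through its sulfur, and C1 is double-bonded to C7. C7 is joined to C9, and C9 is double-bonded to C2, a bare methylene end. In the second reactant, C6 is an aldehyde carbon, double-bonded to O3, and a methylene group links C6 to a pyridine ring. As drawn, from left to right, this step is a hetero-Diels-Alder reaction of a diene with a heterodienophile. Two bonds form, C1-C6 and C2-O3. C7-C9 rises to a double bond. C1-C7 drops to a single bond, C9-C2 drops to a single bond, and C6-O3 drops to a single bond. The product holds a new ring of six atoms, one of them oxygen. At the transition state the reacting atoms form a ring of six atoms, and the shape is endo.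

How high is the barrier of this step, and in which kind of energy do you quote it? From here on, unless the sentence names something else, read every energy as electronic energy at ωB97M-V/def2-TZVP on geometries from B3LYP-D3(BJ)/def2-SVP in the gas phase and every barrier as measured from the separated molecules. On that footing the calculation gives a 23.8 kcal/mol barrier in electronic energy above the separated molecules at ωB97M-V/def2-TZVP//B3LYP-D3(BJ)/def2-SVP in the gas phase.

Now walk through the kinds of energy. Zero-point energy is the vibrational energy that a molecule keeps even in its lowest vibrational state. Including it, you arrive at a 26.5 kcal/mol barrier in electronic energy with zero-point energy above the separated molecules at ωB97M-V/def2-TZVP//B3LYP-D3(BJ)/def2-SVP in the gas phase. And on the level that made the geometries? At B3LYP-D3(BJ)/def2-SVP in the gas phase, electronic energy with zero-point energy in place of electronic energy raises the barrier, counted from the separated molecules, by 2.7 kcal/mol. What about enthalpy? Here you have a 25.2 kcal/mol barrier in enthalpy above the separated molecules at ωB97M-V/def2-TZVP//B3LYP-D3(BJ)/def2-SVP in the gas phase. Then comes free energy, with a 41.4 kcal/mol barrier in free energy (harmonic, 1 atm) above the separated molecules at ωB97M-V/def2-TZVP//B3LYP-D3(BJ)/def2-SVP in the gas phase. Once more, look at the geometries' own level: at B3LYP-D3(BJ)/def2-SVP in the gas phase, free energy (harmonic, 1 atm) in place of electronic energy raises the barrier, counted from the separated molecules, by 17.6 kcal/mol. What does the treatment of the low modes do? It leads to a 41.8 kcal/mol barrier in free energy (low modes after Grimme, 1 atm) above the separated molecules at ωB97M-V/def2-TZVP//B3LYP-D3(BJ)/def2-SVP in the gas phase. Now take the other standard state. The harmonic treatment gives a 39.5 kcal/mol barrier in free energy (harmonic, 1 M) above the separated molecules at ωB97M-V/def2-TZVP//B3LYP-D3(BJ)/def2-SVP in the gas phase. The low-mode treatment arrives at a 39.9 kcal/mol barrier in free energy (low modes after Grimme, 1 M) above the separated molecules at ωB97M-V/def2-TZVP//B3LYP-D3(BJ)/def2-SVP in the gas phase.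

Next, keep the structures and swap the level of theory. One set of structures, the saddle point and the minima on both sides as optimised at B3LYP-D3(BJ)/def2-SVP, gives a barrier in electronic energy above the separated molecules in the gas phase of 17.0 kcal/mol at B3LYP-D3(BJ)/def2-SVP, 21.0 kcal/mol at ωB97X-D/def2-SVP, 25.7 kcal/mol at ωB97X-D/def2-TZVP and 23.8 kcal/mol at ωB97M-V/def2-TZVP. How far does each step away from the geometries' own level move the number? In electronic energy in the gas phase, the change from B3LYP-D3(BJ)/def2-SVP to ωB97X-D/def2-SVP//B3LYP-D3(BJ)/def2-SVP raises the barrier, counted from the separated molecules, by 4.0 kcal/mol. Likewise, in electronic energy in the gas phase, the change from B3LYP-D3(BJ)/def2-SVP to ωB97X-D/def2-TZVP//B3LYP-D3(BJ)/def2-SVP raises the barrier, counted from the separated molecules, by 8.7 kcal/mol.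

Where does the step lead? The path shows a -13.2 kcal/mol reaction energy in electronic energy between the minima at the two ends of the path at B3LYP-D3(BJ)/def2-SVP in the gas phase. It also shows a -15.4 kcal/mol reaction energy in electronic energy between the minima at the two ends of the path at ωB97M-V/def2-TZVP//B3LYP-D3(BJ)/def2-SVP in the gas phase.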